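`C[N:4](C)CC1CC1.N#C[CH2:9][Br:7]`

Notes to self, structures first. N4 is an amine nitrogen with three carbons on it: two methyl groups and a methylene. That methylene leads on to a cyclopropane ring, three carbons, with nothing else attached. C9 is a methylene carbon as well, and it stands between Br7 and the cyano group. C9 carries two hydrogens besides. The drawing holds two nitrogens: N4 and the one of the cyano group.

The whole step as drawn: `C[N:4](C)CC1CC1.N#C[CH2:9][Br:7]>>C[N+:4](C)(CC1CC1)[CH2:9]C#N.[Br-:7]`

As drawn, from left to right, this step is a Menshutkin reaction (an amine with an alkyl halide).

Reading across the arrow, N4-C9 forms and C9-Br7 breaks, and no other bond changes. The new bond goes to N4. C9 is the one atom that both changes share. On the right, N4 has four carbons on it and a formal plus charge, and Br7 stands alone as bromide with a formal minus charge. The left side has two neutral molecules, the right side two ions. The two methyl groups, the ring and the cyano group stay on the atoms that hold them on the left.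

Two conventions before any numbers. To begin with, unless something else is named, an energy here is an electronic energy at B3LYP-D3(BJ)/ma-def2-SVP (with p functions on hydrogen) in a conductor-like polarizable continuum model of acetonitrile, and a barrier is counted from the complex of the two partners; the geometries were optimised in that medium too. And for anything said about bonds, the charges are IAO charges and the bond orders are of Wiberg's kind, in the IAO basis.

Along the path the bonds change in one stage. Now along the path from the reactant end. The two distances to watch are N4-C9 and C9-Br7, both measured from C9. 26% into the stretch of the path in which the bonds change, the electronic energy at B3LYP-D3(BJ)/ma-def2-SVP (with p functions on hydrogen) in a conductor-like polarizable continuum model of acetonitrile stands at 5.9 kcal/mol above the complex of the two partners; N4-C9 is 2.38 Å long (bond order 0.19), C9-Br7 is 2.27 Å long (0.66).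

Where does the transition state lie? The transition state comes at 38% of the stretch of the path in which the bonds change. Judged by how far the bond changes have come, the transition state is early. What do N4-C9 and C9-Br7 look like at that point on the path? 38% into the stretch of the path in which the bonds change, the electronic energy at B3LYP-D3(BJ)/ma-def2-SVP (with p functions on hydrogen) in a conductor-like polarizable continuum model of acetonitrile stands at 6.8 kcal/mol above the complex of the two partners; N4-C9 is 2.26 Å long (bond order 0.29), C9-Br7 is 2.38 Å long (0.53).

How high is the barrier, then? The climb comes out as a 6.8 kcal/mol barrier in electronic energy above the complex of the two partners at B3LYP-D3(BJ)/ma-def2-SVP (with p functions on hydrogen) in a conductor-like polarizable continuum model of acetonitrile. Right beside it stands a 13.4 kcal/mol barrier in electronic energy above the complex of the two partners at ωB97M-V/def2-TZVP//B3LYP-D3(BJ)/ma-def2-SVP (with p functions on hydrogen) in a conductor-like polarizable continuum model of acetonitrile.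

What do N4-C9 and C9-Br7 look like beyond the barrier? 95% into the stretch of the path in which the bonds change, the electronic energy at B3LYP-D3(BJ)/ma-def2-SVP (with p functions on hydrogen) in a conductor-like polarizable continuum model of acetonitrile stands at 15.7 kcal/mol below the complex of the two partners; N4-C9 is 1.66 Å long (bond order 0.84), C9-Br7 is 2.88 Å long (0.06). The point at 95% of that stretch is not the path's end: its energy stands 11.2 kcal/mol above the minimum at the product end of the path. The calculation gives a reaction energy of -26.9 kcal/mol in electronic energy between the minima at the two ends of the path at B3LYP-D3(BJ)/ma-def2-SVP (with p functions on hydrogen) in a conductor-like polarizable continuum model of acetonitrile.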